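How high is the barrier for `C[CH:1]=[C:4]=O.BrC=[C:3]=[O:6]>>C[C@H:1]1[C:4](=O)[O:6]/[C:3]1=C\Br`, and what does its transition state look like?

The first thought of a forecaster looking only at these structures was that C1 would be the nucleophilic end of the methyl-bearing ketene and would reach for C3 of the bromine-bearing one. As drawn, from left to right, this step is a [2+2] cycloaddition of two ketenes to a 4-alkylidene beta-lactone (the diketene type). Read the drawing before going on. The left side shows two separate molecules, and the right side shows a single molecule with a four-membered ring. Two bonds form, C1-C3 and C4-O6. C1 carries the methyl group, C4 keeps its carbonyl oxygen, and C3 ends up doubly bonded to the carbon that bears bromine.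

The forecaster reasoned that the methyl group would push electron density onto C1. It argued that the bromine would make C3 more electrophilic. It reasoned that the two ketenes would be polarity matched, which should make C1-C3 comparatively easy to form. The forecaster judged that C4-O6 would be the weaker interaction and would close only as charge gathered on O6 found C4. It expected C1-C3 to be well along at the transition state and C4-O6 to be still long. The forecaster reasoned that both ketenes would have to bend out of linearity, and it thought that closing a four-membered ring from two linear molecules would cost considerable entropy. Those costs were expected to weigh on the barrier in free energy from the separated molecules. It pictured a central transition state, with bond formation under way but incomplete.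

Now let us turn to the calculation, taking one question at a time. We should settle the convention before any energy appears. Unless something else is named, an energy here is a free energy (low modes after Grimme, 1 atm) at ωB97M-V/def2-TZVP on geometries from B3LYP-D3(BJ)/def2-SVP in the gas phase, and a barrier is counted from the separated molecules. Partner A is `C[CH:1]=[C:4]=O`, which bears C1 and C4, and partner B is `[O:6]=[C:3]=CBr`, which bears C3 and O6. With both molecules named, we can ask what each one spends on the way up and what their contact gives back. In the calculation, the 12.6 kcal/mol of electronic energy to distort partner A, the 27.2 kcal/mol of electronic energy to distort partner B and the electronic interaction energy of -27.9 kcal/mol between them add up to the barrier of 11.9 kcal/mol in electronic energy above the separated molecules at B3LYP-D3(BJ)/def2-SVP in the gas phase.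

Next comes the climb in free energy, the quantity your question asked for. As computed, keeping the structures of the saddle point and of the minima on both sides as B3LYP-D3(BJ)/def2-SVP gave them, the barrier in free energy (low modes after Grimme, 1 atm) above the separated molecules in the gas phase is 26.6 kcal/mol at B3LYP-D3(BJ)/def2-SVP, 24.4 kcal/mol at B3LYP-D3(BJ)/6-31G(d), 27.6 kcal/mol at B3LYP-D3(BJ)/def2-TZVP, 27.6 kcal/mol at ωB97X-D/def2-SVP and 27.1 kcal/mol at ωB97M-V/def2-TZVP. The blind forecast of 29.0 kcal/mol for the barrier in free energy (low modes after Grimme, 1 atm) above the separated molecules at ωB97M-V/def2-TZVP//B3LYP-D3(BJ)/def2-SVP in the gas phase lies 1.9 kcal/mol over the calculated value and counts as a hit. The path then runs on to the four-membered ring. The step as a whole comes with a reaction energy in free energy (low modes after Grimme, 1 atm) between the separate, relaxed molecules of the two sides at ωB97M-V/def2-TZVP//B3LYP-D3(BJ)/def2-SVP in the gas phase that comes to -16.8 kcal/mol.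

The geometry comes next, bond by bond. The carbon-carbon bond being made is the place to start. The optimised structure has C1-C3 measuring 1.68 Å at the transition state. The forecast of 2.05 Å for C1-C3 is 0.37 Å longer than the calculated value. The carbon-oxygen bond being made is the other one to look at. Here the optimised geometry has C4-O6 measuring 2.44 Å. The forecast of 2.45 Å for C4-O6 is 0.01 Å longer than the calculated value and counts as a hit. The finished ring has C1-C3 measuring 1.52 Å at the product end of the path and C4-O6 measuring 1.40 Å.

What about the electrons, and how far has each bond come? By bond order is meant the Wiberg bond order in the IAO basis, by charge the IAO charge, at B3LYP-D3(BJ)/def2-SVP. Between the partners, the gap from the HOMO of partner B to the LUMO of partner A at B3LYP-D3(BJ)/def2-SVP, 5.5 eV, is larger than the gap from the HOMO of partner A to the LUMO of partner B at B3LYP-D3(BJ)/def2-SVP, 3.9 eV. Charge moves as well: partner A has given up 0.50 e of charge at the transition state, and partner B has taken up 0.50 e of charge at the transition state. Now take the two new bonds in turn. Here C1-C3 has made 69% of its change in bond order at the transition state, and C4-O6 has made 13% of its change in bond order. On average the two forming bonds stand at 41% of their change in bond order. The blind forecast that the transition state would be central holds: the saddle point is central.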